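Across this step every bond stays where it is: each atom keeps its partners, and the start and the end are drawn alike. I have been looking at the shape of two compounds, and the first is `O=C(O)c1c(O)[c:1]([CH2:4]C)[c:5]([nH:3]c1=O)-[c:8]1[c:7](C)cc(c[cH:2]1)N(C)C`, molecule A, with C5-C8 as its moving part. The second is `FC([O:13][c:11]1ccc[cH:16][c:12]1-[c:15]1[cH:10]c2cc(ccc2[n:9]1[CH2:17]C(=O)NC(C)(C)C)C(C)(C)C(NC(C)(C)C)=O)(F)F`, molecule B, with C15-C12 as its moving part.

Each shows a rotation around the bond between two aromatic rings, through the plane. The two axes have a good deal in common: each joins a ring containing nitrogen to a benzene ring, and each has four neighbouring atoms that must pass one another on the way round. The coordinates and energies stem from OrbMol v2, which is a neural network potential. The two differ in the ring that holds the nitrogen. In molecule A it is a six-membered pyridone carrying a hydroxyl group, a carboxylic acid and a ring carbonyl, with N3 bonded to C5. In molecule B it is the five-membered ring of an indole, with N9 bonded to C15. The benzene ring of molecule A also carries a dimethylamino group opposite the axis.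

Take molecule A first. Of the four atoms beside the axis of molecule A, C7 bears a methyl group, C2 bears a hydrogen, C1 bears a methylene carbon and N3 bears a hydrogen. The carbon on C1 ends in a methyl group, which makes an ethyl group, and H4 is one of its hydrogens, while H2 sits on C2. In the flat form of molecule A C1 lines up with C2, and N3 with C7. The angle between the two ring planes of molecule A goes from about 75° at the start to 3° at the saddle point and to about 75° at the end. On the edge where C1 of molecule A faces C2, the closest contact at the transition state is H4···H2 at 1.74 Å.

Now molecule B. Of the four atoms beside the axis of molecule B, C10 bears a hydrogen, N9 bears a methylene carbon, C16 bears a hydrogen and C11 bears an ether oxygen. The carbon on N9 continues into an amide with a tert-butyl group on its nitrogen, and O13 carries a trifluoromethyl group. H17 sits on that carbon, H16 on C16 and H10 on C10. In the flat form of molecule B N9 lines up with C16, and C10 with C11. The twist about C15-C12 of molecule B is about 70° at the start, 1° in the transition state and about 60° at the end. The torsion angle N9-C15-C12-C11 of molecule B is 180° at the saddle point. Where N9 of molecule B passes C16, H17···H16 closes to 1.84 Å at the saddle point. Where C10 of molecule B passes C11, H10···O13 closes to 2.17 Å at the saddle. At the start C15-C12 of molecule B is 1.48 Å, at the saddle point 1.48 Å, at the end 1.47 Å. The angle C10-C15-C12 of molecule B moves from 130° through 128° at the saddle point to 129°.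

Now for the energies. Barriers start from the starting minimum, as gas-phase electronic energy. The computation gives a 15.0 kcal/mol barrier for molecule A and a barrier of 8.7 kcal/mol for molecule B. One starting conformer of each molecule was followed. The end minus the start of molecule A comes to 0.0 kcal/mol, and the two count as level. End minus start of molecule B comes to 0.7 kcal/mol, and the two count as level. Molecule A has the higher barrier, 6.3 kcal/mol above that of molecule B. The atoms at the two axes carry different groups, and the rings around them differ as well. These are different molecules, so a gap in barrier need not come from the axis alone. Keep in mind where the figures come from when you quote them to the team. The potential approximates ωB97M-V in def2-TZVPD. One last note concerns the extent of the search. Each molecule has a single computed transition state here, and others may exist.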